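`Br[C:6]([CH:4]=[CH2:5])=[CH2:8].C[CH:2]=[O:7]>>C[C@H:2]1[CH2:8][C:6](Br)=[CH:4][CH2:5][O:7]1`

`Br[C:6]([CH:4]=[CH2:5])=[CH2:8].FC(F)(F)[CH:2]=[O:7]>>FC(F)(F)[C@@H:2]1[CH2:8][C:6](Br)=[CH:4][CH2:5][O:7]1`

One class holds both reactions shown: taken from left to right as drawn, either one is a hetero-Diels-Alder reaction of a diene with a heterodienophile.

One group is different between the two drawings: the methyl group on C2 of the methyl member is a trifluoromethyl group in the trifluoromethyl member. On the left-hand side of each reaction stand two molecules. One of them occurs in both members, a diene whose carbon chain runs C8, C6, C4, C5, with bromine on C6. The other is an aldehyde, acetaldehyde in the methyl member and trifluoroacetaldehyde in the trifluoromethyl member, with C2 doubly bonded to O7. On the right-hand side of each reaction stands a single molecule, a six-membered ring of C2, C8, C6, C4, C5 and O7. In both members two bonds form: C8-C2 forms between one diene end and the aldehyde carbon, and C5-O7 forms between the other diene end and the aldehyde oxygen. C2-O7 drops to a single bond, C8-C6 drops to a single bond and C4-C5 drops to a single bond, while C6-C4 rises to a double bond. The changed group is attached directly to C2, an atom whose bonds change, on both sides. On the left-hand side C2 is the aldehyde carbon; on the right-hand side it is the ring carbon bonded to C8 and O7.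

What is compared throughout is the electronic reaction energy at B3LYP-D3(BJ)/def2-SVP; the structures of reactants and products were optimised once, in the gas phase, and both media use them; one definition serves both members: right-hand side less left-hand side, taken between the separate, relaxed molecules of the two sides; lower means more negative or less positive, and a lower member is named only where the two differ by more than 1.0 kcal/mol. In the gas phase the reaction energy of the methyl member is -28.1 kcal/mol and that of the trifluoromethyl member -36.6 kcal/mol, so that the trifluoromethyl member lies 8.5 kcal/mol lower. In a conductor-like polarizable continuum model of acetonitrile the methyl member shows a reaction energy of -25.4 kcal/mol, the trifluoromethyl member one of -35.6 kcal/mol, so that the trifluoromethyl member lies 10.2 kcal/mol lower. Subtracting the methyl member's reaction energy from the trifluoromethyl member's gives the energy of a formal exchange: the trifluoromethyl member's reaction forwards, the methyl member's backwards. The methyl member's reaction energy shifts by +2.7 kcal/mol between the gas phase and the conductor-like model of acetonitrile; the trifluoromethyl member's shifts by +1.0 kcal/mol; the difference reads -8.5 kcal/mol in the gas phase and -10.2 kcal/mol in the conductor-like model of acetonitrile and so changes by 1.7 kcal/mol. For 479 pairs from 470 reactions of the class, a pair's difference changes by a median of 0.6 kcal/mol, against 2.1 kcal/mol for a reaction energy alone, both as sizes; in eight pairs out of ten the change is 1.3 kcal/mol or less; of 337 pairs with a lower member in the gas phase, that member is still the lower in the conductor-like model of acetonitrile in 318, the other one in 1, and the call is too close in 18; this pair was itself counted. For one more pair from the class, no correction is applied: the difference in the gas phase is taken over in the conductor-like model of acetonitrile, and eight times out of ten that misses by 1.3 kcal/mol or less; the lower member stays the lower in 318 of 337 pairs that can be ranked; for a single reaction energy the median shift is 2.1 kcal/mol, two times the difference's 0.6 kcal/mol or more; what is measured is the change of medium, not the error of the continuum model. For this pair the rule is off by 1.7 kcal/mol, a miss outside the 1.3 kcal/mol that covers eight pairs in ten; in the gas phase as in the conductor-like model of acetonitrile, the lower reaction energy belongs to the trifluoromethyl member.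

How often such an estimate holds was counted on some computed cases of the class; for further cases it may hold less often.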